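`C[N-:6][N+:3]#[C:1]C(F)(F)F.CC(=O)[C:7](C)=[CH2:5]`

The ring of atoms in which the bonds change has five members, C1, N3, N6, C5 and C7, and they carry these labels in the reaction as drawn: `C[N-:6][N+:3]#[C:1]C(F)(F)F.CC(=O)[C:7](C)=[CH2:5]>>CC(=O)[C@@:7]1(C)[C:1](C(F)(F)F)=[N:3][N:6](C)[CH2:5]1`. As drawn, from left to right, this step is a 1,3-dipolar cycloaddition of a nitrile imine to an alkene.

The left side holds two separate molecules. The nitrile imine `C[N-:6][N+:3]#[C:1]C(F)(F)F` is an open chain of C1, N3 and N6, with a triple bond between C1 and N3 and a single bond between N3 and N6. N3 bears a formal positive charge and N6 a formal negative charge, and the molecule as a whole is neutral. A trifluoromethyl group stands on C1, and a methyl group stands on N6. The alkene `[CH2:5]=[C:7](C)C(C)=O` has its double bond between C7 and C5. C5 is a methylene end, while C7 bears a methyl group and an acetyl group.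

The right side holds one molecule, `CC(=O)[C@:7]1(C)[CH2:5][N:6](C)[N:3]=[C:1]1C(F)(F)F`, whose ring consists of three carbons and two nitrogens. The new bond C1-C7 joins the carbon bearing the trifluoromethyl group to the carbon bearing the acetyl group. The new bond N6-C5 joins the methylated nitrogen to the methylene end. C1-N3 drops to a double bond, and C7-C5 drops to a single bond. The product is drawn with no formal charge on N3 or N6. C7 is drawn as a stereocentre, with one configuration.

Both reaction energies are differences between the separate, relaxed molecules of the two sides, product side less reactant side; the geometries, the harmonic frequencies and the energies all come from one level, B3LYP-D3(BJ)/def2-SVP in the gas phase; the class is one in which two molecules become one; 298.15 K, every species an ideal gas at 1 atm. This step has an electronic reaction energy of -67.3 kcal/mol; in free energy it stands at -46.0 kcal/mol: a correction of +21.3 kcal/mol. +17.8 kcal/mol is the entropy term by itself: two freely moving molecules have become one, which trades translation and rotation for vibration; zero-point energy and thermal enthalpy make up the other +3.5 kcal/mol of the correction. Leaving the class aside and counting all 22,021 computed steps in which two molecules become one, none larger than 28 non-hydrogen atoms, the correction has a median of +18.1 kcal/mol, and four in five lie between +16.1 kcal/mol and +19.7 kcal/mol; where no class is known, add 18.1 kcal/mol to the electronic reaction energy and keep a margin of 2.0 kcal/mol. The margin is too narrow for some kinds of joining, though, whose correction is only about 15 kcal/mol. The 324 steps counted for this class have their median correction at +19.0 kcal/mol, and four in five of the corrections lie between +18.1 kcal/mol and +20.4 kcal/mol; this step lies over that range. The finer rule puts the reaction energy in free energy of a further step of the class at its electronic reaction energy plus 19.0 kcal/mol, margin 1.4 kcal/mol, that range's farthest reach from its median; both margins are on the correction between the two kinds of energy, neither on the level's own error. Worked on this step, the rule by the count of molecules gives -49.2 kcal/mol; computed: -46.0 kcal/mol; 3.2 kcal/mol apart, outside the count's margin of 2.0 kcal/mol. By the class's median, -67.3 kcal/mol plus 19.0 kcal/mol, the estimate for this step is -48.3 kcal/mol: a gap of 2.3 kcal/mol to the computed -46.0 kcal/mol, outside the class's margin of 1.4 kcal/mol; of the two the class's rule lands nearer.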